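`CN(C)[C:5]([O:1][C@@H:6](OC(F)(F)F)[CH:2]=[CH2:7])=[CH2:8]`

The ring of atoms in which the bonds change has six members at the transition state, C5, O1, C6, C2, C7 and C8, in the rearrangement `CN(C)[C:5]([O:1][C@@H:6](OC(F)(F)F)[CH:2]=[CH2:7])=[CH2:8]>>CN(C)[C:5](=[O:1])[CH2:8][CH2:7]/[CH:2]=[CH:6]/OC(F)(F)F`. The reactant is an open-chain ether in which O1 links C5 to C6. C5 carries a dimethylamino group and stands in a double bond to the methylene end C8. C6 carries one hydrogen and a trifluoromethoxy group and is joined to C2, which stands in a double bond to the methylene end C7. The two methylene ends are the atoms that meet: C8-C7 forms, a new carbon-carbon bond between the two ends of the chain. O1-C6 breaks in the same step, which parts the ether link. C5-O1 rises to a double bond, and C8-C5 drops to a single bond. On the other side of the ring, C6-C2 rises to a double bond, and C2-C7 drops to a single bond. The product is an open-chain amide: C5 now bears a carbonyl oxygen, and the trifluoromethoxy group now sits on a double bond drawn in the (E) form. As drawn, this reaction is a Claisen-type [3,3]-sigmatropic rearrangement of an allyl vinyl or allyl aryl ether, sulfide or amine; a card (a summary in numbers, counted over reactions of one class) of that class is counted over 41 such reactions that we have computed ourselves; they all start from an allyl vinyl ether with a group on its oxygen-bearing allyl carbon and a methoxy or dimethylamino group on its oxygen-bearing vinyl carbon; where a reaction has more than one path, the card counts the one that passes through a chair-shaped saddle point and forms the new stereogenic double bond in the (E) form. The level is ωB97M-V/def2-TZVP//B3LYP-D3(BJ)/def2-SVP in the gas phase, the energies are electronic, and a barrier counts from the minimum at the reactant end of the path. The card's barriers have a median of 20.5 kcal/mol; eight of ten lie between 18.9 kcal/mol and 23.7 kcal/mol. How far the median of the others carries as an estimate, the members show: left out in turn and given it, they are missed by 1.6 kcal/mol on the mean; for 68% of them it lies within two kcal/mol. The card's estimate for this reaction, made without it, comes to 20.5 kcal/mol. This reaction's own calculation finds a barrier of 24.4 kcal/mol. This barrier lies over the upper end of the span in which eight of ten of the card's barriers lie. The estimate missed by 3.9 kcal/mol, too low; that is larger than the card's mean error of 1.6 kcal/mol. At the saddle point, the card has C8-C7 between 2.41 Å and 2.64 Å in eight of ten reactions and estimates 2.53 Å; calculated: 2.36 Å; the card has O1-C6 between 1.83 Å and 1.89 Å in eight of ten reactions and estimates 1.87 Å; calculated: 1.83 Å.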